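Which bonds change in `CC(C)(C)[C:6]1=[C:5](C(=O)C(F)(F)F)[C:7](=[O:1])[C:8](=[O:10])[O:4]1>>CC(C)(C)[C:6]([C:5](C(=O)C(F)(F)F)=[C:7]=[O:1])=[O:4].[C-:8]#[O+:10]`, and how high is the barrier?

Start with the bonds that have to go, O4-C8 and C8-C7: these two bonds break. None has to be made from scratch, since no pair of atoms that lies apart in the reactant ends up bonded in the products. Every other change is a change of bond order between atoms that stay joined.

Take the reactant as drawn, a five-membered ring of C5, C6, C7, C8 and O4. C6 carries the tert-butyl group and C5 carries the trifluoroacetyl group. C7 carries the carbonyl oxygen O1, and C8 carries the carbonyl oxygen O10. O4 is the one ring oxygen, and it links C6 to C8. The ring's carbon-carbon double bond is C5-C6.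

Now trace the atoms. C8 is tied into the ring at two places, to O4 and to C7. Cut both and C8 leaves with O10 alone, as carbon monoxide, `[C-:8]#[O+:10]`. C8-O10 rises to a triple bond in that small molecule.

What remains is an open chain, `CC(C)(C)[C:6](=[O:4])[C:5](=[C:7]=[O:1])C(=O)C(F)(F)F`. O4 has lost its link to C8 and sits on C6 alone, so O4-C6 rises to a double bond, and C6 becomes a ketone carbon. C5-C6 drops to a single bond. C7-C5 rises to a double bond. C7 has lost C8 and now has double bonds to both of its neighbours, C5 and O1, which makes it the central carbon of a ketene unit. C5 is bonded to three carbons: C6, C7 and the carbonyl carbon of the trifluoroacetyl group. The tert-butyl group and the trifluoroacetyl group carry no labels in the reaction as drawn, and both pass through the step on their carbons unchanged. One molecule has become two, and every heavy atom of the reactant is found in one of them.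

How high is the saddle point between the ring and these two products?

No structure was relaxed in a solvent: each number there rests on single points at the gas-phase geometries and is set against the gas phase; energies are electronic, at B3LYP-D3(BJ)/def2-SVP, the barrier counted from the minimum at the reactant end of the path; 0.5 kcal/mol or less counts as about the same. The calculation gives the ring opening a barrier of 31.3 kcal/mol in the gas phase. In the conductor-like model acetonitrile raises the barrier by 3.4 kcal/mol and toluene raises it by 1.8 kcal/mol. In SMD acetonitrile raises the barrier by 4.6 kcal/mol and toluene raises it by 2.7 kcal/mol. For acetonitrile SMD leaves the barrier 1.2 kcal/mol above the conductor-like model's, the larger of the two gaps between the models. By charge is meant the IAO charge. The labelled atoms are the ring atoms C5, C6, C7, C8 and O4 as drawn, with O1 on C7 and O10 on C8, and the bonds that change at them are O4-C8, C8-C7, O4-C6, C8-O10, C7-C5, C5-C6 and C7-O1. At the transition state the labelled atoms bear about as much charge, signs aside, as at the reactant end of the path. In every 100 steps computed alike whose labelled atoms bear about as much charge, signs aside, at the transition state, acetonitrile in the conductor-like model lowers the barrier in 55, raises it in 12 and leaves it about the same in 33: this step belongs to the 12 with the higher barrier; in SMD acetonitrile raises this step's barrier.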